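`C[CH2:1][CH3:7].NN(O)[N:3]=[O:4]`

Question: how does propane hand two hydrogen atoms to a nitroso group, how high is the climb, and what does the saddle point look like?

On seeing the structures, the forecaster thought of a group transfer in which two neighbouring carbons each pass a hydrogen atom to one end of the nitroso group. The forecaster judged the alkane to be a poor giver of hydrogen, since its bonds from carbon to hydrogen should be strong and the alkene would gain nothing from conjugation. The forecaster reasoned that the nitrogen-oxygen double bond should be weak and that the neighbouring nitrogen would push electron density toward N3. On balance the forecaster expected a reaction that costs energy, and it reasoned that the barrier should be correspondingly high. Because the reaction should cost energy, the forecaster expected a late transition state with both breaking bonds stretched. The forecaster thought that the transfer to oxygen would be somewhat more advanced, so C7-H7 should be the more extended and C1-H1 should be a little less so.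

Now the structures as drawn. The reaction is `C[CH2:1][CH3:7].NN(O)[N:3]=[O:4]>>C[CH:1]=[CH2:7].NN(O)[NH:3][OH:4]`, and partner A is `C[CH2:1][CH3:7]`, which bears C1, H7, C7 and H1, and partner B is `NN(O)[N:3]=[O:4]`, which bears N3 and O4. H1-N3 forms and H7-O4 forms, while C1-H1 breaks and C7-H7 breaks. C1-C7 rises to a double bond, and N3-O4 drops to a single bond. The reacting atoms C1, H1, N3, O4, H7 and C7 make a ring of six atoms at the transition state, and the path has a single stage.

The geometry comes next, beginning at the secondary carbon. The bond starts with C1-H1 at 1.10 Å at the reactant end of the path, and the optimised saddle point has C1-H1 at 1.55 Å at the transition state. The forecast of 1.38 Å for C1-H1 came out 0.17 Å too short. At the methyl end the starting point is C7-H7 at 1.10 Å at the reactant end of the path, and the saddle point shows C7-H7 at 1.24 Å at the transition state. For this second bond, the forecast of 1.42 Å for C7-H7 came out 0.18 Å too long. On the side of partner B the calculation finds H1-N3 at 1.13 Å and H7-O4 at 1.41 Å.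

How far has each bond come? A convention is needed here: charges are IAO charges and bond orders are Wiberg bond orders in the IAO basis, at B3LYP-D3(BJ)/def2-SVP. C1-H1 has made 77% of its change in bond order at the transition state, and H1-N3 has made 77% of its change in bond order. C7-H7 has made 38% of its change in bond order, and H7-O4 has made 36% of its change in bond order. The forecast that the transfer to oxygen would be more advanced does not hold: the transfer to nitrogen is ahead. On average the four forming and breaking bonds stand at 57% of their change in bond order. As to where the saddle point lies along the path, the blind forecast that the transition state would be late does not hold: the transition state is central.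

The energies remain. Their convention: the level is ωB97M-V/def2-TZVP//B3LYP-D3(BJ)/def2-SVP in the gas phase and the energies are given in electronic energy, unless something else is named; a barrier is counted from the complex of the two partners. Between the ends of the path the computed result is a 12.9 kcal/mol reaction energy in electronic energy between the minima at the two ends of the path at ωB97M-V/def2-TZVP//B3LYP-D3(BJ)/def2-SVP in the gas phase. The climb to the six-atom ring is a barrier in electronic energy above the complex of the two partners at ωB97M-V/def2-TZVP//B3LYP-D3(BJ)/def2-SVP in the gas phase that comes to 53.6 kcal/mol. On the height of that climb, the blind forecast of 51.0 kcal/mol for the barrier in electronic energy above the complex of the two partners at ωB97M-V/def2-TZVP//B3LYP-D3(BJ)/def2-SVP in the gas phase came out 2.6 kcal/mol too low.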